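In `O=[S@@:4](c1cccc(Cl)c1)[O:9][CH2:8][C:5]#[CH:7]`, the sulfur atom S4 carries three groups as drawn: a meta-chlorophenyl ring, an oxo oxygen and the single-bonded oxygen O9. O9 is also bonded to the methylene carbon C8, and C8 is attached to the alkyne carbon C5. C5 is triple-bonded to C7, which carries the terminal hydrogen. The product side is `O=[S@:4](c1cccc(Cl)c1)([CH:7]=[C:5]=[CH2:8])=[O:9]`. The step drawn here, read from left to right, is a [2,3] rearrangement of a propargyl sulfinate to an allenyl sulfone. On the product side, C7-S4 is a new bond, and C8-O9 is gone. The three-carbon chain is joined to sulfur through C8 and O9 on the left and directly through C7 on the right. O9-S4 rises to a double bond, so S4 bears two oxo oxygens, the aryl ring and C7, with four groups in all. C5-C8 also rises to a double bond, and C8 is a methylene end bearing two hydrogens. C7-C5, drawn triple on the left, is drawn double on the right. C5 has two double bonds and stands at the centre of the allene chain, between C8 and C7, and C7 bears one hydrogen beside S4. Only the level of the energy changes: the geometries are those of B3LYP-D3(BJ)/def2-SVP; the comparison is of electronic energies in the gas phase; by reaction energy is meant the difference between the reactant and the product, each at its lowest located minimum. The reaction energy of this step is -11.5 kcal/mol at M06-2X/def2-TZVP, -14.3 kcal/mol at ωB97M-V/def2-TZVP, a shift of -2.8 kcal/mol. In this class, with 78 steps counted, the shift has its median at -3.1 kcal/mol; -3.6 kcal/mol to -2.5 kcal/mol holds eight of ten; this step is among those counted and lies inside that span. On a further step of the class, the class's rule gives its reaction energy at ωB97M-V/def2-TZVP as the one at M06-2X/def2-TZVP less 3.1 kcal/mol, allowing 0.6 kcal/mol (how far the span above reaches from its median); the margin tells how well the one level can stand in for the other in this class, not how accurate either is. Worked on this step, -11.5 kcal/mol less 3.1 kcal/mol makes -14.6 kcal/mol; the value computed at ωB97M-V/def2-TZVP is -14.3 kcal/mol, a gap of 0.3 kcal/mol, inside the margin.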